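Start with the groups as drawn. The phenyl member is `c1ccc([C:7]#[N+:9][CH2-:3])cc1.N#CC[CH:1]=[CH2:6]>>N#CC[C@H:1]1[CH2:3][N:9]=[C:7](c2ccccc2)[CH2:6]1`, and the ethyl member is `CC[C:7]#[N+:9][CH2-:3].N#CC[CH:1]=[CH2:6]>>CC[C:7]1=[N:9][CH2:3][C@H:1](CC#N)[CH2:6]1`. In both, a cyanomethyl group sits on the alkene carbon C1, and its neighbour C6 is a plain methylene end. The nitrile ylide ends in a bare methylene at C3, tied through N9 to C7. C7 carries the one thing that differs: a phenyl group in one member, an ethyl group in the other. Two bonds form, C7-C6 and C3-C1. The change therefore sits directly on a reacting atom. The product is a five-membered ring holding a carbon-nitrogen double bond.

The forecaster reasoned that an ethyl group on C7 would leave the charge of the ylide localized and its filled frontier orbital high. The forecaster argued that a phenyl group on C7 would spread that charge over the ring and stabilize the separated ylide. It expected that stabilization to lower the filled orbital as well. It also expected part of the delocalization to be given up as the ylide bends toward C6. Both effects should make the phenyl ylide the less eager partner. The forecaster concluded that the ethyl member would have the lower barrier, and it guessed how wide the gap would be.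

The level is ωB97M-V/def2-TZVP//B3LYP-D3(BJ)/def2-SVP in the gas phase, the energies are given in electronic energy and a barrier is counted from the separated molecules, unless something else is named. The blind forecast that the ethyl member would have the lower barrier holds: the barrier in electronic energy above the separated molecules at ωB97M-V/def2-TZVP//B3LYP-D3(BJ)/def2-SVP in the gas phase for the ethyl member, 3.5 kcal/mol, is lower than that for the phenyl member, 5.2 kcal/mol. The barrier in electronic energy above the separated molecules at ωB97M-V/def2-TZVP//B3LYP-D3(BJ)/def2-SVP in the gas phase of the ethyl member lies 1.7 kcal/mol below that of the phenyl member. As for the width of that gap, the blind forecast of 2.5 kcal/mol for the gap by which the ethyl member would lie below the other, both barriers taken in electronic energy above the separated molecules at ωB97M-V/def2-TZVP//B3LYP-D3(BJ)/def2-SVP in the gas phase, came out 0.8 kcal/mol too large, which counts as a hit.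

Now the transition states. The group stands on C7. The next bond to ask about is C7-C6. C7-C6 at the transition state of the ethyl member, 2.37 Å, is longer than that bond at the transition state of the phenyl member, 2.31 Å. The other new bond is C3-C1, and C3 lies two bonds from C7, through N9. Within each member the two new bonds can be set side by side. C3-C1 at the transition state of the phenyl member, 2.57 Å, is longer than C7-C6, 2.31 Å, and C7-C6 at the transition state of the ethyl member, 2.37 Å, is shorter than C3-C1, 2.59 Å.

The bond orders are of Wiberg's kind, in the IAO basis, at B3LYP-D3(BJ)/def2-SVP. How far has each bond come? C7-C6 and C3-C1 are about equally far along at the transition state of the phenyl member, and at the transition state of the ethyl member, C7-C6 and C3-C1 are about equally far along. The two members are about the same in the C3-C1 distance, the mean share of their change in bond order that the two forming bonds have made and the synchronicity, all at the transition state. The transition state is early in both members.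

Then there is the place where the step ends, at the two ring products. The reaction energy in electronic energy between the separate, relaxed molecules of the two sides at ωB97M-V/def2-TZVP//B3LYP-D3(BJ)/def2-SVP in the gas phase for the phenyl member, -79.7 kcal/mol, and that for the ethyl member, -79.9 kcal/mol, are about the same.

A last look goes to the barriers from the method behind the geometries. The barrier in electronic energy above the separated molecules at B3LYP-D3(BJ)/def2-SVP in the gas phase for the phenyl member, 1.6 kcal/mol, and that for the ethyl member, 0.7 kcal/mol, are about the same.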